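Start with the groups, and keep this reaction in front of you: `C/[N:8]=[N+:2](\C)[N-:7]C(=O)C(F)(F)F.CC[C:3]#[CH:5]>>CC[C:3]1=[CH:5][N:8](C)[N:2](C)[N:7]1C(=O)C(F)(F)F`. What sits on the reacting atoms? On the left you have a chain of three nitrogens. N8 carries a methyl group and is drawn with a double bond to N2. N2 carries the second methyl group and the formal positive charge. N7 carries the formal negative charge, and it also bears the trifluoroacetyl group, joined through its carbonyl carbon. You can see that the two ends of the chain differ: a methyl group at one end, an acyl group at the other.

Now the second partner. It is a terminal alkyne: C5 carries one hydrogen, C3 carries the ethyl group, and a triple bond joins them.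

Which atoms meet? Read the product as drawn: a five-membered ring runs from C3 to C5, on to N8, N2 and N7, and back to C3. So the methyl-bearing end N8 has bonded to the hydrogen-bearing carbon C5, and the acylated end N7 has bonded to the ethyl-bearing carbon C3. Which bonds change, then? N8-C5 forms and N7-C3 forms in the same step. N8-N2 drops to a single bond, and C5-C3 drops to a double bond, which stays in the ring. And the formal charges? The product as drawn has none: the plus on N2 and the minus on N7 are gone. At the saddle point the reacting atoms form a ring of five atoms. How high is the barrier to reach it?

Energies are electronic, at B3LYP-D3(BJ)/def2-SVP; the barrier is counted from the complex of the two partners; each number in a solvent rests on single points at the gas-phase geometries and is set against the gas phase; 0.5 kcal/mol or less counts as about the same. For the step as drawn, the calculation gives a barrier of 13.0 kcal/mol in the gas phase. For acetonitrile, the conductor-like model raises the barrier by 1.6 kcal/mol; SMD raises it by 1.5 kcal/mol. For toluene, the conductor-like model raises the barrier by 0.9 kcal/mol; SMD raises it by 0.3 kcal/mol: the second counts as about the same as in the gas phase. Of the two solvents in the conductor-like model, acetonitrile gives the higher barrier, by 0.7 kcal/mol. By charge is meant the IAO charge. The labelled atoms are the chain nitrogens N8, N2 and N7 and the alkyne carbons C3 and C5, where N8-C5 and N7-C3 form, N8-N2 drops to a single bond and C5-C3 drops to a double bond, while N2-N7 is drawn single on both sides. Signs aside, the labelled atoms bear 0.27 e less charge at the transition state than at the reactant end of the path. Take 100 steps computed alike whose labelled atoms bear over 0.10 e less charge, signs aside, at the transition state: acetonitrile in the conductor-like model lowers the barrier in 31 of them, leaves it about the same in 35 and raises it in 34; this step is among the 34 with the higher barrier; in SMD acetonitrile raises this step's barrier.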